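The forecaster saw the two drawn molecules, the product, and the list of bonds that change. It saw no energy, no distance and no bond order from the calculation. What lay before it was this: partner A is `[CH:9]#[N+:4][O-:6]`, which bears N4, O6 and C9, and partner B is `CC(=O)OC[CH:3]=[C:1](C)C`, which bears C1 and C3. In the product `CC(=O)OC[C@@H]1C=NOC1(C)C` these five labelled atoms make up one ring.

What must happen can be read from the drawings. C9-C3 forms and O6-C1 forms. C3 carries a hydrogen and the methylene arm that leads to the ester group. C1 carries two methyl groups. The reacting atoms form a ring of five atoms at the transition state.

How high would the climb be? The forecaster reasoned that two molecules become one, and it expected a large entropic cost from that. It thought the electronic part of the climb would be small for an addition of this kind. It also expected the two methyl groups on C1 to add some cost at the oxygen end.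

How would the transition state look? The forecaster expected a strong release of energy, since two new sigma bonds would replace pi bonding. It reasoned that the saddle point should therefore look like the separated partners and not like the ring. The two methyl groups were thought to make C1 the carbon that supports positive character, so the forecaster expected unequal distances for the two new bonds. It guessed the carbon-carbon contact to be the shorter and the oxygen-carbon contact the longer.

Now to the geometry of the saddle point. The optimised structure has a C9-C3 distance of 2.17 Å at the transition state. The forecast of 2.15 Å for C9-C3 came out 0.02 Å too short, which counts as a hit.

The oxygen end is next. Here the calculation finds an O6-C1 distance of 2.41 Å. For this second contact, the forecast of 2.40 Å for O6-C1 came out 0.01 Å too short, which counts as a hit. For reference, the closed ring shows a C9-C3 distance of 1.51 Å at the product end of the path and an O6-C1 distance of 1.46 Å.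

How far has the bonding changed at that point? A word on the measures: charges are IAO charges and bond orders are Wiberg bond orders in the IAO basis, at B3LYP-D3(BJ)/def2-SVP. By these measures C9-C3 has covered 32% of the way to its product bond order at the transition state, and O6-C1 has covered 22% of the way to its product bond order. Between them, on average the two forming bonds stand at 27% of their change in bond order. As to where the saddle point lies along the way, the blind forecast that the transition state would be early holds: the transition state is early.

Which way does charge move between the partners? In the computed structure partner A has taken up 0.07 e of charge at the transition state. Among the frontier orbitals, the gap from the HOMO of partner B to the LUMO of partner A at B3LYP-D3(BJ)/def2-SVP, 7.1 eV, is smaller than the gap from the HOMO of partner A to the LUMO of partner B at B3LYP-D3(BJ)/def2-SVP, 7.6 eV.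

The energies remain. Their convention is stated once: energies are given in free energy (low modes after Grimme, 1 atm) at ωB97M-V/def2-TZVP//B3LYP-D3(BJ)/def2-SVP in the gas phase, unless something else is named, and a barrier is counted from the separated molecules. Ring closure comes with a reaction energy of -32.9 kcal/mol in free energy (low modes after Grimme, 1 atm) between the separate, relaxed molecules of the two sides at ωB97M-V/def2-TZVP//B3LYP-D3(BJ)/def2-SVP in the gas phase.

The last question is the height of the climb. The calculation gives a barrier of 27.3 kcal/mol in free energy (low modes after Grimme, 1 atm) above the separated molecules at ωB97M-V/def2-TZVP//B3LYP-D3(BJ)/def2-SVP in the gas phase. The blind forecast of 24.0 kcal/mol for the barrier in free energy (low modes after Grimme, 1 atm) above the separated molecules at ωB97M-V/def2-TZVP//B3LYP-D3(BJ)/def2-SVP in the gas phase came out 3.3 kcal/mol too low.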